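Which bonds change in the step `Fc1ccc([C:6](=[O:3])[SiH3:5])cc1>>Fc1ccc([C:6][O:3][SiH3:5])cc1`, what are the two molecules, and where does this step stand in its class? The bond Si5-O3 has to be made and the bond Si5-C6 has to be broken. The step drawn here, read from left to right, is a 1,2-shift of silicon from carbon to oxygen in an acylsilane.

The molecule on the left is an acylsilane. C6 is its carbonyl carbon, double-bonded to O3 and single-bonded to Si5 and to a six-membered benzene ring, and that ring carries a fluorine atom para to C6. Si5 is the silicon of a silyl group and bears three hydrogens. O3 is a terminal oxygen with C6 as its one neighbour. The molecule on the right is a siloxycarbene. C6 is now the carbene carbon, drawn with two single bonds, one to the ring and one to O3, and it bears no hydrogen. C6-O3 drops to a single bond. O3 stands between C6 and Si5 as a bridging oxygen, and Si5 is bonded to O3 and to its three hydrogens. No formal charge is drawn on either side. The two sides hold the same atoms, so one molecule turns into one isomer.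

Both levels are run on one set of geometries, from B3LYP-D3(BJ)/def2-SVP; each reaction energy is taken between the reactant and the product, each at its lowest located minimum; all energies are electronic energies in the gas phase. This step's reaction energy is 32.2 kcal/mol at B3LYP-D3(BJ)/def2-SVP and 28.4 kcal/mol at B3LYP-D3(BJ)/def2-TZVP, a shift of -3.8 kcal/mol. In this class, with 105 steps counted, the median shift is -3.7 kcal/mol and eight of ten fall between -4.2 kcal/mol and -3.3 kcal/mol; this step is among those counted and lies inside that span. For a further step in this class, the estimate of the reaction energy at B3LYP-D3(BJ)/def2-TZVP is the value at B3LYP-D3(BJ)/def2-SVP less 3.7 kcal/mol, usually to within 0.5 kcal/mol (how far the span above reaches from its median); such a margin covers the move from one level to the other and says nothing of the error left at the second. This step by the rule: 32.2 kcal/mol less 3.7 kcal/mol comes to 28.5 kcal/mol; at B3LYP-D3(BJ)/def2-TZVP the calculation gives 28.4 kcal/mol; the difference, 0.1 kcal/mol, is inside the margin.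

How often such an estimate holds was counted on some computed cases of the class; for further cases it may hold less often.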